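Take the four-membered ring of the reactant and look first at what its atoms carry: `C[Si](C)(C)C[C@H:7]1[CH2:6][CH2:4][C:8]1=O>>C[Si](C)(C)C[CH:7]=[C:8]=O.[CH2:6]=[CH2:4]`. What sits on C8? A carbonyl oxygen, which makes this ring carbon the ketone carbon of the cyclobutanone. What sits next to it? On one side stands C7, which bears one hydrogen and a trimethylsilylmethyl group, with a methylene carbon between the silicon and the ring. On the other side stands C4, a plain methylene carbon bonded to a second one, C6, which closes the ring at C7. The step drawn here, read from left to right, is a [2+2] cycloreversion of a cyclobutanone to a ketene and an alkene. Which bonds change, then? C7-C6 breaks and C4-C8 breaks, two bonds on opposite sides of the ring. And what is new on the right? C7-C8 rises to a double bond in the ketene `C[Si](C)(C)C[CH:7]=[C:8]=O`, where C8 now bears only C7 and the oxygen. C6-C4 rises to a double bond in ethene, `C=C`, where each carbon bears two hydrogens. Counted from the reactant at its lowest located minimum: electronic energies, gas phase, geometries from B3LYP-D3(BJ)/def2-SVP throughout. This step's barrier is 49.6 kcal/mol at B3LYP/def2-SVP and 49.3 kcal/mol at B3LYP-D3(BJ)/def2-SVP: it moves by -0.3 kcal/mol. Over 44 steps of the class, computed alike, that change has a median of -0.8 kcal/mol; its middle eight tenths run from -1.3 kcal/mol to -0.3 kcal/mol: this step lies at the upper edge of that span. Take the barrier at B3LYP/def2-SVP of a next step computed alike and add the median of its class; the barrier at B3LYP-D3(BJ)/def2-SVP should lie within 0.5 kcal/mol of that: it held in eight of ten or more of these steps. On this step itself the barrier at B3LYP/def2-SVP lies 0.3 kcal/mol from the one at B3LYP-D3(BJ)/def2-SVP; the median added brings it to 48.8 kcal/mol, 0.5 kcal/mol away: within the allowance; here the barrier at B3LYP/def2-SVP taken as it is lies nearer than the sum. The 44 steps counted include this step.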